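On the board we have one chain: a phenoxy group on one end of a trans alkene, then a methylene group, then an ether oxygen that carries a vinyl group.

`c1ccc(O/[CH:8]=[CH:4]/[CH2:5][O:1][CH:2]=[CH2:9])cc1>>c1ccc(O[C@@H:8]([CH2:9][CH:2]=[O:1])[CH:4]=[CH2:5])cc1`

As drawn, C9-C8 forms and O1-C5 breaks, and the product is an aldehyde with a new terminal vinyl group. The reacting atoms close a ring of six atoms at the transition state, in a boat shape.

Bond by bond, the Wiberg order (IAO basis, at B3LYP-D3(BJ)/def2-SVP) at the reactant end of the path, then at the transition state, then at the product end: C9-C8 0.00, 0.26, 0.97; O1-C5 0.92, 0.32, 0.00; C2-O1 1.09, 1.45, 1.94; C5-C4 1.03, 1.50, 1.98; C9-C2 1.85, 1.50, 0.99; C4-C8 1.84, 1.41, 1.01.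

O1-C5 is the link between the ether oxygen and the allylic methylene group, and C9-C8 joins the vinyl terminus to the carbon that bears the phenoxy group; in the calculation, of the bonds that form or break, O1-C5, which breaks, has come furthest at the transition state, 66% of its change in bond order, and C9-C8, which forms, least, 27%.

Over the bonds that form or break (C9-C8 and O1-C5), and not over those that only change their order, the synchronicity at the transition state comes to 0.58; at 1 all of them would have gone through the same share of their change in bond order.

Again reactant end, transition state, product end of the path: the labelled atoms' IAO charges, at B3LYP-D3(BJ)/def2-SVP, in e: C9 -0.41, -0.38, -0.30; C2 0.08, 0.16, 0.27; O1 -0.33, -0.44, -0.37; C5 -0.04, -0.14, -0.28; C4 -0.20, -0.19, -0.12; C8 0.07, 0.12, 0.10.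

O1 is the ether oxygen that ends up as the aldehyde oxygen, and C5 is the methylene carbon next to it that ends up as the terminal alkene carbon; we see that among the labelled atoms O1 and C5 have become more negative on the way to the transition state, by 0.11 e and 0.10 e, more than any other.

About half of the shift in charge on the labelled atoms is done by the transition state.

Added up over the changing bonds that end at one atom, the Wiberg orders at the reactant end of the path, at the transition state and at the product end come to: O1 (O1-C5 and C2-O1): 2.01, 1.77, 1.94, lowest at the transition state; C5 (O1-C5 and C5-C4): 1.95, 1.82, 1.98, lowest at the transition state.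

For the whole move from vinyl ether to aldehyde, with the phenoxy group kept on C8, the calculation gives a 35.8 kcal/mol barrier in electronic energy above the reactant at its lowest located minimum at ωB97M-V/def2-TZVP//B3LYP-D3(BJ)/def2-SVP in the gas phase.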